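In `C[S:6]CC1CCC1.C[CH2:4][Br:5]>>C[S@+:6](CC1CCC1)[CH2:4]C.[Br-:5]`, S6 carries a methyl group and a cyclobutylmethyl group, and C4 carries a methyl group and Br5. Neither of these atoms holds a formal charge on the left. On the right, S6 bears three carbon groups and a positive charge, the new one being the ethyl group, and Br5 stands alone as an anion. S6-C4 forms and C4-Br5 breaks in the same step. The step drawn here, read from left to right, is a bimolecular alkylation of a sulfide by an alkyl halide to a sulfonium salt.

What should the climb cost, judged from the drawings alone? The forecaster reasoned that two neutral molecules give a pair of ions here. It judged the sulfide a neutral nucleophile of moderate strength and bromide a good leaving group. At the saddle point, charge separation should already be advanced, with the full reward from the polar continuum still to come. The forecaster thought that this mismatch should set the height of the barrier.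

And where should the step end? The forecaster reasoned that the new carbon-sulfur bond should be stronger than the broken carbon-bromine bond. It expected the continuum to stabilise both ions. It judged the sulfonium cation an energetically demanding species. The forecaster concluded that the step should lie close to thermoneutral and run mildly downhill.

How high is the climb, then? One convention comes first: unless something else is named, an energy here is an electronic energy at ωB97M-V/def2-TZVP on geometries from B3LYP-D3(BJ)/ma-def2-SVP (with p functions on hydrogen) in a conductor-like polarizable continuum model of acetonitrile, and a barrier is counted from the separated molecules; the geometries were optimised in that medium too. On that footing the calculation arrives at a barrier in electronic energy above the separated molecules at ωB97M-V/def2-TZVP//B3LYP-D3(BJ)/ma-def2-SVP (with p functions on hydrogen) in a conductor-like polarizable continuum model of acetonitrile that comes to 17.9 kcal/mol. The blind forecast of 23.0 kcal/mol for the barrier in electronic energy above the separated molecules at ωB97M-V/def2-TZVP//B3LYP-D3(BJ)/ma-def2-SVP (with p functions on hydrogen) in a conductor-like polarizable continuum model of acetonitrile came out 5.1 kcal/mol too high.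

Is that the one possible starting point of the count? The two partners also form a complex, and this minimum offers a second zero. The same saddle point carries a barrier in electronic energy above the complex of the two partners at ωB97M-V/def2-TZVP//B3LYP-D3(BJ)/ma-def2-SVP (with p functions on hydrogen) in a conductor-like polarizable continuum model of acetonitrile that comes to 20.2 kcal/mol.

What happens when the functional and the basis set change while the structures stay? Five entries stand side by side: the barrier in electronic energy above the separated molecules in a conductor-like polarizable continuum model of acetonitrile, always with the saddle point and the minima on both sides as optimised at B3LYP-D3(BJ)/ma-def2-SVP (with p functions on hydrogen), comes to 11.5 kcal/mol at B3LYP-D3(BJ)/ma-def2-SVP (with p functions on hydrogen), 11.7 kcal/mol at B3LYP-D3(BJ)/def2-TZVP, 17.9 kcal/mol at M06-2X/def2-TZVP, 18.5 kcal/mol at ωB97X-D/def2-TZVP and 17.9 kcal/mol at ωB97M-V/def2-TZVP.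

And what does the medium do to the barrier? Starting with the medium of the geometry, going from the gas phase to a conductor-like polarizable continuum model of acetonitrile at B3LYP-D3(BJ)/ma-def2-SVP (with p functions on hydrogen), both on the geometries optimised in a conductor-like polarizable continuum model of acetonitrile, in electronic energy, lowers the barrier, counted from the separated molecules, by 9.2 kcal/mol. Two other continua stand beside it. Going from the gas phase to a conductor-like polarizable continuum model of dichloromethane at B3LYP-D3(BJ)/ma-def2-SVP (with p functions on hydrogen), both on the geometries optimised in a conductor-like polarizable continuum model of acetonitrile, in electronic energy, lowers the barrier, counted from the separated molecules, by 8.1 kcal/mol. Going from the gas phase to a conductor-like polarizable continuum model of water at B3LYP-D3(BJ)/ma-def2-SVP (with p functions on hydrogen), both on the geometries optimised in a conductor-like polarizable continuum model of acetonitrile, in electronic energy, lowers the barrier, counted from the separated molecules, by 9.5 kcal/mol.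

Where does the step lead? The path closes with a -12.0 kcal/mol reaction energy in electronic energy between the minima at the two ends of the path at ωB97M-V/def2-TZVP//B3LYP-D3(BJ)/ma-def2-SVP (with p functions on hydrogen) in a conductor-like polarizable continuum model of acetonitrile. The level of the geometry gives a -12.2 kcal/mol reaction energy in electronic energy between the minima at the two ends of the path at B3LYP-D3(BJ)/ma-def2-SVP (with p functions on hydrogen) in a conductor-like polarizable continuum model of acetonitrile. The two sides, taken apart, show a -8.3 kcal/mol reaction energy in electronic energy between the separate, relaxed molecules of the two sides at ωB97M-V/def2-TZVP//B3LYP-D3(BJ)/ma-def2-SVP (with p functions on hydrogen) in a conductor-like polarizable continuum model of acetonitrile. The blind forecast of -3.0 kcal/mol for the reaction energy in electronic energy between the separate, relaxed molecules of the two sides at ωB97M-V/def2-TZVP//B3LYP-D3(BJ)/ma-def2-SVP (with p functions on hydrogen) in a conductor-like polarizable continuum model of acetonitrile came out 5.3 kcal/mol too high.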